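What sits on the reacting atoms of `C[C:6](C)=[C:7](N)/[N:3]=[CH:1]\N>>C[C:6]1(C)[N:3]2[C:7]1(N)[CH:1]2N`? Two methyl groups stand on C6, and an amino group stands on C7. C1 carries one hydrogen and an amino group. N3 stands between C7 and C1 and carries only these two neighbours.

A carbon-carbon bond forms, a carbon-nitrogen bond forms, a carbon-carbon double bond becomes a single bond and a carbon-nitrogen double bond becomes a single bond: this step and the other members of its class, steps that start from one molecule, taken from a public data set and computed anew, share this pattern of bonds. The sorting looks at the changing bonds and at which of them share an atom, at nothing beyond in the molecule; the members hold up to 9 non-hydrogen atoms.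

What is the reactant? It is an open chain whose two double bonds, C7-C6 and C1-N3, stand next to each other. C7 and N3 are the inner atoms of this four-atom stretch, and C6 and C1 are its ends.

Which bonds change? Each new bond joins an end of the stretch to the inner atom that is further from it. C7-C1 forms, and C6-N3 forms. C7-C6 drops to a single bond, and C1-N3 drops to a single bond. At the saddle point the reacting atoms form a ring of four atoms.

What is new in the product? It is a bicycle of two three-membered rings, one of C6, C7 and N3, the other of C1, C7 and N3, and the two rings share N3 and C7. N3 now bears three carbons, and C7 bears its amino group and three ring atoms.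

Counted from the minimum at the reactant end of the path: electronic energies, gas phase, geometries from B3LYP-D3(BJ)/def2-SVP throughout. -4.0 kcal/mol: by so much this step's barrier moves from B3LYP-D3(BJ)/def2-SVP, 77.7 kcal/mol, to ωB97M-V/def2-TZVP, 73.7 kcal/mol. Among the 91 steps of its class computed alike the median move is -2.8 kcal/mol; between -6.6 kcal/mol and +1.3 kcal/mol lie eight of ten: this step lies inside that span. The class's median move, -2.8 kcal/mol, is smaller than the allowance, so it is the allowance that counts; what carries over to a next step computed alike is the barrier at B3LYP-D3(BJ)/def2-SVP plus the class's median, with an allowance of 4.1 kcal/mol, as an estimate of the barrier at ωB97M-V/def2-TZVP: eight of ten or more of the counted steps lay inside. This step's own barriers, 77.7 kcal/mol at B3LYP-D3(BJ)/def2-SVP and 73.7 kcal/mol at ωB97M-V/def2-TZVP, differ by 4.0 kcal/mol; adding the median gives 74.9 kcal/mol and leaves 1.2 kcal/mol: within the allowance. The 91 steps counted include this step.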